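Which bonds change when this bicyclooctadiene gives up its alkene, and how high is its barrier?

Start with what the drawing shows: `CN(C)C(=O)[C@H:6]1[CH2:1][C@@H:5]2[CH:9]=[CH:8][C@H:11]1[CH:7]=[CH:4]2>>CN(C)C(=O)[CH:6]=[CH2:1].[cH:5]1[cH:9][cH:8][cH:11][cH:7][cH:4]1`. C6 carries the dimethylamide group, attached through the carbonyl carbon, and one hydrogen. Its neighbour C1 is a methylene carbon with two hydrogens and no other group. C5 and C11 are the bridgeheads, each with one hydrogen. C6 is bonded to C11 and C1 to C5, so the two-carbon unit of C6 and C1 forms one bridge between them. The other two bridges are alkene units: C9 and C8 are joined by a double bond, with C9 on C5 and C8 on C11, and C4 and C7 are joined by a double bond, with C4 on C5 and C7 on C11. Any two bridges and the two bridgeheads make a six-membered ring.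

The step drawn here, read from left to right, is a retro-Diels-Alder loss of an alkene from a bicyclooctadiene to an arene.

Two bonds break, C5-C1 and C11-C6, and these are the two links that tie the amide-bearing bridge to the bridgeheads. The unit of C6 and C1 therefore leaves as a molecule of its own. C6-C1 rises to a double bond, which gives `[CH2:1]=[CH:6]C(=O)N(C)C`, where C1 is a methylene end and C6 bears the dimethylamide group and one hydrogen. The six carbons C5, C9, C8, C11, C7 and C4 stay joined in their ring. In that ring, C5-C9, C5-C4, C8-C11 and C11-C7 gain double-bond character, while C9-C8 and C7-C4 give up part of theirs. The new ring system is the benzene `c1ccccc1`, with one hydrogen on each carbon.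

Barriers from the reactant at its lowest located minimum, in electronic energy, in the gas phase, on geometries optimised at B3LYP-D3(BJ)/def2-SVP.

From M06-2X/def2-TZVP to ωB97M-V/def2-TZVP this step's barrier goes from 27.7 kcal/mol to 30.7 kcal/mol: by +3.0 kcal/mol.

In its class, 112 steps computed alike, the same change comes to +3.2 kcal/mol in the median and to between +2.9 kcal/mol and +3.5 kcal/mol in eight of ten: this step lies inside that span.

For a next step of this class computed alike: add the class's median to the barrier at M06-2X/def2-TZVP and allow for 0.3 kcal/mol: in eight of ten or more of these steps the sum lay that near the barrier at ωB97M-V/def2-TZVP.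

This step's own sum, 30.9 kcal/mol, misses its barrier at ωB97M-V/def2-TZVP by 0.2 kcal/mol: within the allowance; taken as it is, the barrier at M06-2X/def2-TZVP misses that at ωB97M-V/def2-TZVP by 3.0 kcal/mol; this step is one of the 112 steps counted.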